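`CO[C:4]1=[N:8][C@H:5](C2OCCO2)[CH2:6]1>>CO[C:4](/[N:8]=[CH:5]/C1OCCO1)=[CH2:6]`

`CO[C:4]1=[N:8][C@H:5](C2CC2)[CH2:6]1>>CO[C:4](/[N:8]=[CH:5]/C1CC1)=[CH2:6]`

One class holds both reactions shown: taken from left to right as drawn, either one is a four-electron ring opening of a 1-azetine.

Both reactions start from the same four-membered ring, with a methoxy group on one ring carbon and a methylene group as another ring member, and both end in the same open chain apart from one group. On the left-hand side of the 1,3-dioxolan-2-yl member and of the cyclopropyl member, C4 bears the methoxy group, is double-bonded to N8 and single-bonded to the methylene carbon C6, while C5 bears a hydrogen and links N8 to C6. On the right-hand side of each, the chain runs C6, C4, N8, C5, with C6 a methylene end and C5 the carbon of an imine. C6-C5 breaks, so the ring is gone. No pair of atoms is newly joined. C6-C4 rises to a double bond, N8-C5 rises to a double bond, and C4-N8 drops to a single bond. The group that differs stands directly on C5 on both sides, and C5 is an atom whose bonds change. In the 1,3-dioxolan-2-yl member that group is a five-membered ring with two oxygens, attached through the carbon between them; in the cyclopropyl member it is a three-membered carbon ring.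

What is compared throughout is the electronic reaction energy in the gas phase; which member has the lower, that is the more negative, reaction energy is said only for differences above 1.0 kcal/mol; reactants and products keep the structures optimised at B3LYP-D3(BJ)/def2-SVP, at whichever level their energy is computed; one definition serves both members: right-hand side less left-hand side, taken between the reactant and the product, each at its lowest located minimum.

At B3LYP-D3(BJ)/def2-SVP the 1,3-dioxolan-2-yl member shows a reaction energy of 4.5 kcal/mol, the cyclopropyl member one of -2.3 kcal/mol, so that the cyclopropyl member lies 6.8 kcal/mol lower.

The 1,3-dioxolan-2-yl member's reaction energy at ωB97M-V/def2-TZVP amounts to 9.1 kcal/mol, the cyclopropyl member's to 3.0 kcal/mol, so that the cyclopropyl member lies 6.1 kcal/mol lower.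

Subtracting the 1,3-dioxolan-2-yl member's reaction energy from the cyclopropyl member's gives the energy of a formal exchange: the cyclopropyl member's reaction forwards, the 1,3-dioxolan-2-yl member's backwards.

The shifts from B3LYP-D3(BJ)/def2-SVP to ωB97M-V/def2-TZVP are +4.6 kcal/mol (the 1,3-dioxolan-2-yl member) and +5.3 kcal/mol (the cyclopropyl member); the difference between the two changes by 0.7 kcal/mol, from -6.8 kcal/mol to -6.1 kcal/mol.

The count for this class covers 399 pairs built from 336 reactions: by size, reaction energies shift by 5.2 kcal/mol in the median and differences change by 0.8 kcal/mol; eight in ten differences change by no more than 1.6 kcal/mol; ranking is possible at B3LYP-D3(BJ)/def2-SVP for 308 pairs: at ωB97M-V/def2-TZVP the ranking comes out the same in 261, opposite in none, too close to call in 47; this pair was itself counted for the class.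

Looking ahead to the next pair of this class, the difference at B3LYP-D3(BJ)/def2-SVP serves as the estimate at ωB97M-V/def2-TZVP, to within 1.6 kcal/mol eight times out of ten; of the 308 ranked pairs the ranking survives in 261; one reaction energy alone shifts by 5.2 kcal/mol in the median, at least double the 0.8 kcal/mol of a difference; whether either level is right in itself, these counts do not say.

In this pair the difference changes by 0.7 kcal/mol, within the rule's 1.6 kcal/mol; and the cyclopropyl member keeps the lower reaction energy from B3LYP-D3(BJ)/def2-SVP to ωB97M-V/def2-TZVP.

How often such an estimate holds was counted on some computed cases of the class; for further cases it may hold less often.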